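How high is the barrier when this ketone meets this iridium hydride complex? We put the step on the board: `C=CCSc1sc(C(=O)OCC)c2c1[C:1](=[O:3])CCC2.[IrH+:5]<-1<-2<-3<-4<-5(<-[c-]6([c]4([c]3([c]1(C)[c]26C)C)C)C)[O:7]CC[NH:4]5C>>C=CCSc1sc(C(=O)OCC)c2c1[C@H:1]([OH:3])CCC2.[Ir+:5]<-1<-2<-3<-45(<-[c]6(C)[c]4(C)[c]1(C)[c]3([c-]62C)C)[N:4](C)CC[O:7]5`. A neural network potential named OrbMol v2 yielded the energies and structures. Let us read the partners before any energy. C1 bears O3 as a ketone and sits in a six-membered ring fused to a thiophene. On that thiophene, an allyl sulfide occupies the carbon beside the fusion carbon that holds C1, and an ethyl ester occupies the other carbon bonded to sulfur. At the start Ir5 carries pentamethylcyclopentadienyl and an amino alkoxide. Each carbon of the metal's five-membered ring carries a methyl group. N4 carries a methyl group and H4, a chain of two carbons links N4 to O7, and H5 sits on Ir5. The step is a transfer of two hydrogens, one from iridium and one from nitrogen, to a carbonyl group. As the drawing has it, C1-H5 and O3-H4 form while Ir5-H5 and N4-H4 break. The allyl group and the ester appear unchanged on both sides of the drawing.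

What the drawing leaves open we put as questions. Is the whole charged? The whole is neutral, as the charges drawn on the metal and on its ring cancel. Do we treat the partners apart or as one? The two drawn molecules form one complex at the start and at the end. Which way does the ketone sit against the metal? The aromatic ring on C1 points away from the ring ligand of Ir5, and the opposite arrangement was not computed.

Now the shape, and we follow the hydrogens first. At the start Ir5-H5 is 1.59 Å, at the transition state 1.98 Å; N4-H4 moves from 1.02 Å at the start to 1.14 Å in the transition state. How far has each hydrogen travelled midway? At the saddle point the hydride lies nearer to carbon than to the metal but still bridges both, and the proton is on the move. The angle Ir5-H5-C1 measures 141° in the transition structure; the angle N4-H4-O3 is 169° at the transition state. No length is given for O3-H4 at the saddle, where the method is less sure. We then turn to the new bonds. The drawing ends with an alcohol at C1, where O3 bears the former H4. C1-H5 passes from 1.23 Å at the saddle point to 1.10 Å at the end; at the end O3-H4 stands at 0.98 Å. The ketone carbon and oxygen take part as well. At the saddle point O3-C1 is 1.33 Å; it is 1.22 Å at the start and 1.42 Å at the end. The chelate ring on Ir5 takes part too. At the saddle point Ir5-N4 measures 2.11 Å; it is 2.15 Å at the start and 1.96 Å at the end; Ir5-O7 runs from 2.08 Å at the start to 2.01 Å in the transition structure and to 1.96 Å at the end.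

OrbMol v2 was fitted to ωB97M-V/def2-TZVPD; a small network taught at this level on similar steps corrected the electronic energies. We now read the energies. Barriers count from the first minimum, in gas-phase electronic energy. The step demands a climb of 28.1 kcal/mol to the saddle point. The barrier counts from one conformer and arrangement of the partners, and a lower one may exist. The end lies 8.7 kcal/mol above the start. We also write down a return barrier of 19.4 kcal/mol. Zero-point energy is not part of the electronic energies, and a hydrogen moves in this step.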